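Start with what the forecaster had on the desk. It saw the structures, the bonds that change, the level, the medium and the question asked. It saw no number of the calculation, and that is the position you are in now as you read the drawing: `O=[c:7]1[o:1][c:6](-c2cccc(Cc3ccccc3)c2)[n:8][s:4]1>>O=[C:7]=[O:1].c1ccc(Cc2cccc([C:6]#[N+:8][S-:4])c2)cc1`

As drawn, from left to right, this step is a loss of carbon dioxide from a 1,3,4-oxathiazol-2-one to a nitrile sulfide.

What can you read off the structures? The reactant holds a five-membered ring made of one oxygen, one sulfur, one nitrogen and two carbons. C7 is the carbonyl carbon, bonded to O1 and S4 within the ring. C6 is bonded to O1 and N8, and it carries the aryl group, a phenyl ring with a benzyl group at its meta position. Two bonds break, C6-O1 and S4-C7. C7 leaves with O1 and the exocyclic oxygen as carbon dioxide, while C6, N8 and S4 stay in the nitrile sulfide.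

So what would you say from the drawing alone? The forecaster reasoned that carbon dioxide was an extremely stable fragment and the nitrile sulfide a high-energy dipole. It concluded that the transition state should be central, with both breaking bonds well stretched.

What about each bond on its own? The forecaster judged the carbon-oxygen bond at C6 to be the stronger and shorter of the two. The softer carbon-sulfur bond should lengthen by the greater amount.

And how high should the step be? The forecaster argued that the barrier would come mainly from bond breaking, partly repaid by the new triple bond and the second carbon-oxygen double bond. The forecaster assumed that this ring type would need sustained heating, and it inferred its figure for the barrier from that.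

Now open the calculation, and take the geometry before anything else. Begin with the bond between the aryl-bearing carbon and the ring oxygen. The optimised reactant has a C6-O1 distance of 1.37 Å at the reactant end of the path, and the saddle point shows a C6-O1 distance of 2.05 Å at the transition state. The forecast of 1.95 Å for C6-O1 was 0.10 Å too short, which counts as a hit.

What of the bond to sulfur? In the reactant you find an S4-C7 distance of 1.79 Å at the reactant end of the path, and the saddle point has an S4-C7 distance of 2.19 Å at the transition state. The forecast of 2.35 Å for S4-C7 was 0.16 Å too long. The guess that the carbon-sulfur bond would lengthen by the greater amount does not hold: C6-O1 lengthens more.

Energies come next. Barriers are counted from the minimum at the reactant end of the path; unless something else is named they are given in electronic energy with zero-point energy, in the gas phase, at ωB97M-V/def2-TZVP//B3LYP-D3(BJ)/def2-SVP. Across the whole step, the calculation arrives at a 15.1 kcal/mol reaction energy in electronic energy with zero-point energy between the minima at the two ends of the path at ωB97M-V/def2-TZVP//B3LYP-D3(BJ)/def2-SVP in the gas phase. And the climb to the saddle point? It comes out as a barrier of 39.0 kcal/mol in electronic energy with zero-point energy above the minimum at the reactant end of the path at ωB97M-V/def2-TZVP//B3LYP-D3(BJ)/def2-SVP in the gas phase. The blind forecast of 33.0 kcal/mol for the barrier in electronic energy with zero-point energy above the minimum at the reactant end of the path at ωB97M-V/def2-TZVP//B3LYP-D3(BJ)/def2-SVP in the gas phase was 6.0 kcal/mol too low.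

What lies along the way up? The path runs in one stage.

That leaves the look of the saddle point, and for this you need a way of counting bonds and electrons: the charges are IAO charges and the bond orders are of Wiberg's kind, in the IAO basis, at B3LYP-D3(BJ)/def2-SVP. Take the two bonds that are going. The saddle point holds a bond order of 0.27 for C6-O1 at the transition state and a bond order of 0.53 for S4-C7. Two further bonds deserve a look, one in each fragment: here the structure has a bond order of 2.22 for C6-N8 and a bond order of 1.54 for C7-O1.

Now the charges, each atom set beside itself in the reactant. At the carbonyl carbon you go from 0.37 e on C7 at the reactant end of the path to 0.51 e on C7 at the transition state. The ring oxygen goes from -0.30 e on O1 at the reactant end of the path to -0.44 e on O1 at the transition state. At sulfur the pair reads 0.35 e on S4 at the reactant end of the path and 0.11 e on S4 at the transition state. The aryl-bearing carbon has 0.32 e on C6 at the reactant end of the path and 0.30 e on C6 at the transition state.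

How far has each breaking bond travelled? C6-O1 stands at 74% of its change in bond order, and S4-C7 stands at 50% of its change in bond order. At the transition state, C6-O1 is further along than S4-C7. For the pair of bonds, the calculation assigns a synchronicity of 0.80 at the transition state. On average the two breaking bonds stand at 62% of their change in bond order at the transition state.

So where on the path does the saddle point stand? The blind forecast that the transition state would be central does not hold: the transition state is late.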